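Bonds to make in `COC/[CH:5]=[CH:1]/[CH:4]=[CH2:2].O=C[C:7](Br)=[CH2:8]>>COC[C@@H:5]1[CH:1]=[CH:4][CH2:2][C@:7](Br)(C=O)[CH2:8]1`: C2-C7 and C5-C8. As drawn, from left to right, this step is a Diels-Alder reaction.

The left-hand molecule is a diene, with double bonds at C1-C5 and C2-C4 and a single bond at C4-C1 between them. C2 is a methylene end; C5 carries one hydrogen and a methoxymethyl group, attached through its methylene carbon. The partner is an aldehyde of three carbons with a double bond at C7-C8: C8 is a methylene end, and C7 carries a bromine atom and the formyl group. C2-C7 joins the methylene end of the diene to the bromine-bearing carbon, and C5-C8 joins the substituted end of the diene to the methylene end of its partner. On the right stands a single molecule, a six-membered carbocycle running C5, C1, C4, C2, C7, C8. No pair of atoms comes apart. C1-C5, C2-C4 and C7-C8 each drops to a single bond, and C4-C1 rises to a double bond, the one double bond in the ring. In the ring, C2 and C8 are methylene carbons, and C5 and C7 are stereocentres, each drawn with a set configuration.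

The geometries come from B3LYP-D3(BJ)/def2-SVP and stay the same at both levels; the comparison is of electronic energies in the gas phase; a reaction energy is the difference between the separate, relaxed molecules of the two sides. The reaction energy of this step is -38.0 kcal/mol at B3LYP/def2-SVP, -48.3 kcal/mol at B3LYP-D3(BJ)/def2-SVP: the reaction energy shifts by -10.3 kcal/mol. Over 4,069 counted steps of this class, the shift has a median of -9.3 kcal/mol, eight of ten from -11.3 kcal/mol to -7.7 kcal/mol; among those counted, this step lies inside that span. With a further step of this class in hand, take 9.3 kcal/mol off the value at B3LYP/def2-SVP, and the result estimates its reaction energy at B3LYP-D3(BJ)/def2-SVP, with a margin of 2.0 kcal/mol, that span's farthest reach from its median; what the margin covers is the shift's spread among the counted steps, not the error of either level. Worked on this step, -38.0 kcal/mol less 9.3 kcal/mol makes -47.3 kcal/mol; the value computed at B3LYP-D3(BJ)/def2-SVP is -48.3 kcal/mol; the difference, 1.0 kcal/mol, is inside the margin.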